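Groups at the reacting atoms, straight from the drawing: `COc1ccc([S@:7](=[O:9])[S:2][CH3:5])cc1>>COc1ccc([S:7][OH:9])cc1.[S:2]=[CH2:5]`. As drawn, from left to right, this step is a syn elimination of a thiosulfinate over five centres, giving a thiocarbonyl compound and a sulfenic acid. In the reactant `COc1ccc([S@:7](=[O:9])[S:2][CH3:5])cc1`, S7 is a stereocentre as drawn and carries three groups: O9 on a double bond, S2, and a benzene ring with a methoxy group para to S7. S2 stands between S7 and C5, and C5 is a methyl carbon whose three hydrogens include H5. O9 bears no hydrogen in the reactant. H5 passes from C5 to O9: H5-C5 breaks and H5-O9 forms. S2-S7 breaks in the same step, which parts the molecule into two products. C5-S2 rises to a double bond in `[CH2:5]=[S:2]`, thioformaldehyde. The other product, `COc1ccc([S:7][OH:9])cc1`, has S7 bonded to the ring carbon and to O9, and O9 bonded to the former H5. The sulfur-oxygen bond at S7 is drawn double on the left and single on the right. The level is B3LYP-D3(BJ)/def2-SVP throughout, and the kind of energy is electronic; a solvent model enters by single points alone, on the geometries optimised in the gas phase; barriers are heights above the reactant at its lowest located minimum. The barrier of this step is 19.5 kcal/mol in a conductor-like polarizable continuum model of acetonitrile, 19.0 kcal/mol in the SMD (solvation model based on density) continuum model of acetonitrile: a change of -0.5 kcal/mol. Across the 89 steps counted in this class, the same change of model shifts the barrier by -0.5 kcal/mol in the median, and by -0.7 kcal/mol to -0.3 kcal/mol in eight of ten; this step belongs to those counted and lies within that span. Should a further step of the class come up, the estimate of the barrier in the SMD model of acetonitrile is the value in the conductor-like model of acetonitrile less 0.5 kcal/mol; that estimate has a margin of 0.2 kcal/mol (so far does the span reach from its median); the margin takes up the spread of the shift: how near a continuum model comes to a real solvent is another matter. Put to this step, the rule gives 19.5 kcal/mol less 0.5 kcal/mol, or 19.0 kcal/mol: to the tenth the barrier computed in the SMD model of acetonitrile; had nothing been taken off, 0.5 kcal/mol would lie between the two. A basis as small as def2-SVP describes oxidised sulfur poorly. On the same geometries the more reliable ωB97M-V/def2-TZVP puts this step's gas-phase barrier 11.8 kcal/mol higher than B3LYP-D3(BJ)/def2-SVP does.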